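Notes to self on the ring closure `[H]/[N:3]=[CH:8]\[C:1](N)=[CH:6]\C>>C[CH:6]1[NH:3][CH:8]=[C:1]1N`. Start with what the drawing shows. The reactant `[H]/[N:3]=[CH:8]\[C:1](N)=[CH:6]\C` is a chain of four reacting atoms: N3, C8, C1, C6. N3 is an imine nitrogen carrying one hydrogen. C8 carries one hydrogen and sits between N3 and C1. C1 bears the amino group. C6 is the alkene end and bears the methyl group plus one hydrogen. In the product `CC1NC=C1N` the two chain ends are joined, so the ring has four atoms, and the transition state is a ring of four atoms as well.

Bond bookkeeping from the drawings: C6-N3 forms. C1-C6 drops to a single bond. C1-C8 rises to a double bond. C8-N3 drops to a single bond. Nothing is cleaved outright, and the amino and methyl groups stay where they are.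

What would one expect from the structures alone? The forecaster reasoned that the small ring with a double bond in it should lie above the open chain in energy. It reasoned that the transition state should therefore look like the ring, and it guessed a late position. The forecaster thought that closures of this kind should have high intrinsic barriers, and that the unfavourable reaction energy would add to that. It expected the nitrogen terminus and the amino group to take something off again, and it guessed its barrier on that reasoning. The forecaster pictured sigma bond formation and the pi shift as happening through one saddle point, so it expected a path in one stage.

Now along the path. Conventions, said once: what follows is electronic energy at B3LYP-D3(BJ)/def2-SVP in the gas phase wherever nothing else is named, with each barrier counted from the minimum at the reactant end of the path. Also, the bond orders are of Wiberg's kind, in the IAO basis and the charges are IAO charges.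

The thing to watch in the molecule is the gap between the two chain ends. On the reactant side of the saddle point the calculation gives this situation for the ends: 24% into the stretch of the path in which the bonds change, the electronic energy at B3LYP-D3(BJ)/def2-SVP in the gas phase stands at 39.8 kcal/mol above the minimum at the reactant end of the path; C6-N3 is 2.34 Å long (bond order 0.23).

Next, look at the same contact at the top of the profile. There the calculation finds that 57% into that stretch the energy stands at 53.3 kcal/mol; C6-N3 is 2.08 Å long (bond order 0.63).

How high is the climb? The calculation gives a 53.3 kcal/mol barrier in electronic energy above the minimum at the reactant end of the path at B3LYP-D3(BJ)/def2-SVP in the gas phase. A single point on the same geometry gives a 53.3 kcal/mol barrier in electronic energy above the minimum at the reactant end of the path at ωB97M-V/def2-TZVP//B3LYP-D3(BJ)/def2-SVP in the gas phase.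

On the height: the blind forecast of 38.0 kcal/mol for the barrier in electronic energy above the minimum at the reactant end of the path at B3LYP-D3(BJ)/def2-SVP in the gas phase came out 15.3 kcal/mol too low.

On where the saddle point sits: the blind forecast that the transition state would be late holds: judged by how far the bond changes have come, the transition state is late.

On the shape of the path: the forecast that the path would run in one stage holds: the path runs in one stage.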